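A forecaster handed only the structures, the bonds that change, the level and the medium could read how each molecule is connected and which atoms must end up joined; no energy, length or charge of the calculation lay in view. The step in question is `CO[B:9](OC)[CH2:8][CH:4]=[CH2:7].c1coc([CH:5]=[O:6])n1>>CO[B:9](OC)[O:6][C@@H:5](c1ncco1)[CH2:7][CH:4]=[CH2:8]`. The step drawn here, read from left to right, is an allylboration of an aldehyde. Partner A is `[CH2:7]=[CH:4][CH2:8][B:9](OC)OC`, which bears C4, C7, C8 and B9, and partner B is `[O:6]=[CH:5]c1ncco1`, which bears C5 and O6.

In partner A, B9 carries two methoxy groups and the allyl chain through C8, and C4 is double-bonded to C7. In partner B, the aldehyde carbon C5 is double-bonded to O6 and attached to an oxazole ring. As drawn, C7-C5 and B9-O6 are the new bonds and C8-B9 breaks, while C4-C8 rises to a double bond and both C7-C4 and O6-C5 drop to single bonds. At the transition state the reacting atoms B9, O6, C5, C7, C4 and C8 form a ring of six atoms, in a boat shape.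

The forecaster reasoned that the two methoxy groups would donate into the empty boron orbital and make boron a weaker acid, which would raise the barrier. It reasoned that the electron-poor oxazole ring would make C5 a better electrophile and lower the barrier somewhat. The forecaster thought that the boat would lose the staggered relief of a chair and add to the cost of the saddle point. The forecaster inferred its barrier estimate from these effects. For the geometry, the forecaster expected C7-C5 to be partly formed at the saddle point and still stretched beyond its final value. The C8-B9 bond should be only beginning to stretch from its resting length. The contact of oxygen with boron should be the first to develop, and carbon-carbon bonding should stand midway. The forecaster concluded that the saddle point would be central.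

The calculation locates a saddle point with a single imaginary frequency of 216i cm-1; C7-C5 makes up 70% of the stretching of the three forming and breaking bonds in the imaginary mode. The energy comes next. What follows is electronic energy at ωB97M-V/def2-TZVP on geometries from B3LYP-D3(BJ)/def2-SVP in the gas phase wherever nothing else is named, with each barrier counted from the complex of the two partners. To react, the complex has to pass a 15.8 kcal/mol barrier in electronic energy above the complex of the two partners at ωB97M-V/def2-TZVP//B3LYP-D3(BJ)/def2-SVP in the gas phase. The blind forecast of 16.0 kcal/mol for the barrier in electronic energy above the complex of the two partners at ωB97M-V/def2-TZVP//B3LYP-D3(BJ)/def2-SVP in the gas phase came out 0.2 kcal/mol too high, which counts as a hit. The step as a whole carries a reaction energy of -39.3 kcal/mol in electronic energy between the minima at the two ends of the path at ωB97M-V/def2-TZVP//B3LYP-D3(BJ)/def2-SVP in the gas phase. Turning to the frontier orbitals of the two partners, the gap from the HOMO of partner A to the LUMO of partner B at B3LYP-D3(BJ)/def2-SVP, 4.4 eV, is smaller than the gap from the HOMO of partner B to the LUMO of partner A at B3LYP-D3(BJ)/def2-SVP, 8.2 eV.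

Attention then moves to the forming carbon-carbon bond, with the optimised structure showing C7-C5 measuring 2.41 Å at the transition state and the path ending with C7-C5 measuring 1.55 Å at the product end of the path. The blind forecast of 2.22 Å for C7-C5 at the transition state came out 0.19 Å too short. At the boron end of the ring, the bond to C8 starts from C8-B9 measuring 1.59 Å at the reactant end of the path and stands at C8-B9 measuring 1.81 Å at the transition state. The forecast of 1.74 Å for C8-B9 came out 0.07 Å too short, which counts as a hit. The boron-oxygen contact shows B9-O6 measuring 1.52 Å on the way to B9-O6 measuring 1.37 Å at the product end of the path.

By bond order is meant the Wiberg bond order in the IAO basis, by charge the IAO charge, at B3LYP-D3(BJ)/def2-SVP. Between the partners, partner A has taken up 0.05 e of charge at the transition state, and partner B has given up 0.05 e of charge at the transition state. The electron count of the three changing bonds at the saddle point appears in a bond order of 0.24 for C7-C5 at the transition state, a bond order of 0.73 for B9-O6 and a bond order of 0.61 for C8-B9. Along the path, C7-C5 has made 25% of its change in bond order, B9-O6 has made 66% of its change in bond order, and C8-B9 has made 37% of its change in bond order. By this measure, carbon-carbon bonding trails the breaking of C8-B9 and falls short of the midway stage that the forecaster expected. On average the three forming and breaking bonds stand at 43% of their change in bond order. The blind forecast that the transition state would be central holds: the transition state is central.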